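I start from the drawing: `C=C/[CH:9]=[N+:2](/C)[O-:5].CO/[CH:1]=[CH:4]/C#N>>C=C[C@H:9]1[N:2](C)[O:5][C@H:1](OC)[C@H:4]1C#N`. C9 carries a vinyl group and is double-bonded to N2. N2 carries a methyl group and O5. N2 has the positive formal charge and O5 the negative one. In the other molecule, C1 carries a methoxy group, C4 carries a cyano group, and C1 and C4 are double-bonded to each other.

As drawn, from left to right, this step is a 1,3-dipolar cycloaddition of a nitrone to an alkene.

Now I go through the bonds. C9-C4 forms. O5-C1 forms. C9-N2 drops to a single bond, and so does C4-C1. The product has a ring of five atoms: C9, N2, O5, C1 and C4. I name the shape of the saddle point next. There the reacting atoms form a ring of five atoms, and with the cyano group as reference group the shape is exo.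

I take the saddle point and the minima on both sides as optimised at B3LYP-D3(BJ)/def2-SVP. The levels B3LYP/6-31G(d) and ωB97X-D/6-311+G(d,p) are single points on those structures. Two questions are open. How high is the barrier? How far does that number differ from level to level?

Unless something else is named, barriers are counted from the separated molecules and given in electronic energy, in the gas phase, at B3LYP-D3(BJ)/def2-SVP.

I take the shifts before the barriers. In electronic energy in the gas phase, the change from B3LYP-D3(BJ)/def2-SVP to B3LYP/6-31G(d)//B3LYP-D3(BJ)/def2-SVP raises the barrier, counted from the separated molecules, by 8.8 kcal/mol. I move on to the remaining level, ωB97X-D/6-311+G(d,p). In electronic energy in the gas phase, the change from B3LYP-D3(BJ)/def2-SVP to ωB97X-D/6-311+G(d,p)//B3LYP-D3(BJ)/def2-SVP raises the barrier, counted from the separated molecules, by 4.9 kcal/mol.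

With the shifts settled, I write down the barriers themselves: keeping the structures of the saddle point and of the minima on both sides as B3LYP-D3(BJ)/def2-SVP gave them, the barrier in electronic energy above the separated molecules in the gas phase is 9.0 kcal/mol at B3LYP-D3(BJ)/def2-SVP, 17.8 kcal/mol at B3LYP/6-31G(d) and 13.9 kcal/mol at ωB97X-D/6-311+G(d,p).

One question is left. What does the whole step release or cost at each level? I begin with the level of the geometry, where the calculation arrives at a -20.9 kcal/mol reaction energy at B3LYP-D3(BJ)/def2-SVP in the gas phase, in electronic energy, between the separate, relaxed molecules of the two sides. The next entry is a -14.9 kcal/mol reaction energy at B3LYP/6-31G(d)//B3LYP-D3(BJ)/def2-SVP in the gas phase, in electronic energy, between the separate, relaxed molecules of the two sides. I close the list with a -24.9 kcal/mol reaction energy at ωB97X-D/6-311+G(d,p)//B3LYP-D3(BJ)/def2-SVP in the gas phase, in electronic energy, between the separate, relaxed molecules of the two sides.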